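Take `C[Si:5](C)(C)[C@H:3]1[CH:6]=[CH:7][CH:4]=[C:2]1c1ccco1>>C[Si:5](C)(C)[C@@H:6]1[CH:3]=[C:2](c2ccco2)[CH:4]=[CH:7]1`: which bonds change between which atoms, and how high is the barrier?

The bonds to be made and broken meet at the silicon atom: Si5-C6 forms and Si5-C3 breaks. As drawn, from left to right, this step is a [1,5]-sigmatropic shift of a silyl group around a cyclopentadiene ring.

The reactant is a five-membered carbon ring, and reading round it gives C3, C6, C7, C4, C2 and back to C3. C3 is the saturated ring atom: it carries one hydrogen and Si5, and Si5 carries three methyl groups. The ring double bonds of the reactant are C6-C7 and C4-C2. C6, C7 and C4 each carry one hydrogen. C2 carries no hydrogen; its substituent is a furan ring, joined through the furan carbon next to the oxygen. C3 has two ring neighbours, C2 and C6, and the silyl group ends up on C6, the neighbour with a hydrogen.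

Four carbon-carbon bonds of the ring change their order. C6-C7 drops to a single bond, and C4-C2 drops to a single bond as well. C3-C2 rises to a double bond, and C7-C4 rises to a double bond. The fifth ring bond, between the two atoms that exchange the silyl group, stays single. No bond of the furan ring or of the methyl groups changes, and the link from C2 to the furan ring stays in place. What is new in the product is the ring carbon that bears silicon: C6 now bears Si5 and its hydrogen, while C3 bears its hydrogen alone and sits in a double bond to C2.

Gas phase, electronic energies, barriers from the reactant at its lowest located minimum; the geometries come from B3LYP-D3(BJ)/def2-SVP. This step's barrier is 15.4 kcal/mol at B3LYP-D3(BJ)/def2-SVP and 15.6 kcal/mol at B3LYP-D3(BJ)/def2-TZVP: it moves by +0.2 kcal/mol. Its class, 212 steps computed alike, has a median of -0.1 kcal/mol for that change, with eight of ten from -0.5 kcal/mol to +0.3 kcal/mol: this step lies inside that span. A small median move, -0.1 kcal/mol: on a next step of this class computed alike allow for 0.4 kcal/mol around the barrier at B3LYP-D3(BJ)/def2-SVP with the median added: so near the sum came to the barrier at B3LYP-D3(BJ)/def2-TZVP in eight of ten or more of these steps. This step's own sum, 15.3 kcal/mol, misses its barrier at B3LYP-D3(BJ)/def2-TZVP by 0.3 kcal/mol: within the allowance.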